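Question: which bonds change when the two molecules of this reaction meet, and what barrier does the step have?

In `[CH:3]#[N+:8][NH-:4].CC(C)(C)[CH:9]=[CH2:1]>>CC(C)(C)[C@H:9]1[CH:3]=[N:8][NH:4][CH2:1]1`, a tert-butyl group sits on C9 of the alkene, right beside the reacting double bond, and C9 also carries one hydrogen, while C1 at the other end of that double bond is a terminal methylene with two hydrogens. The step drawn here, read from left to right, is a 1,3-dipolar cycloaddition of a nitrile imine to an alkene.

The partner of the alkene is a chain of three atoms: C3, N8 and N4. C3 is the carbon end of the chain and bears one hydrogen. A triple bond joins C3 to N8. N8 stands in the middle, carries a formal positive charge and bears no hydrogen. A single bond joins N8 to N4, the nitrogen end of the chain, which bears one hydrogen and a formal negative charge. The two formal charges cancel, so the chain is a neutral molecule. Hydrogen is the one substituent on this chain, and the tert-butyl group on C9 is the one carbon substituent at any reacting atom.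

Two bonds form. C3-C9 forms between the carbon end of the chain and the substituted alkene carbon. N4-C1 forms between the nitrogen end of the chain and the methylene carbon. C3-N8 drops to a double bond, and C9-C1 drops to a single bond. At the saddle point the reacting atoms C3, C9, C1, N4 and N8 form a ring of five atoms.

The product is a neutral five-membered ring closed by the new bonds C3-C9 and N4-C1, and the drawn structure carries no formal charge. In it, C9 is a stereocentre drawn with a defined configuration, bearing the tert-butyl group and one hydrogen. C3 bears one hydrogen and its double bond to N8, N4 bears one hydrogen, and C1 is a ring methylene.

Both barriers count from the separated molecules, at B3LYP-D3(BJ)/def2-SVP, with geometries and harmonic frequencies of that level, as ideal gases at 298.15 K and 1 atm each; in this class two molecules meet at the saddle point. A Gibbs free energy of activation adds to the electronic barrier the changes in zero-point energy, thermal enthalpy and, times minus the temperature, entropy. 6.0 kcal/mol in electronic energy, 18.9 kcal/mol in free energy: a correction of +12.9 kcal/mol. By itself the entropy term is +12.3 kcal/mol: two molecules that moved freely are one unit at the saddle point, and that motion is now vibration. Four in five of 176 counted reactions of the class show a correction from +12.5 kcal/mol to +14.3 kcal/mol, median +13.2 kcal/mol; here it lies inside that range. Among these reactions a correction of +13.2 kcal/mol brought the electronic barrier to the one in free energy, within a margin of 1.1 kcal/mol, in at least four cases in five. This reaction's own sum, 19.2 kcal/mol, misses the computed 18.9 kcal/mol by 0.3 kcal/mol: inside the margin.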